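On the reacting atoms of `O=[C:3]1[CH2:7][CH2:1][N:8]1c1ccncc1`, the groups can be read directly from the drawing: C3 carries a carbonyl oxygen, N8 carries a pyridine ring, and C7 and C1 are methylene groups bearing hydrogen alone. The full step is `O=[C:3]1[CH2:7][CH2:1][N:8]1c1ccncc1>>O=[C:3]=[N:8]c1ccncc1.[CH2:7]=[CH2:1]`. As drawn, from left to right, this step is a [2+2] cycloreversion of a beta-lactam to an alkene and an isocyanate. The reactant is a single molecule, a lactam whose four-membered ring is made of one nitrogen and three carbons. The ring runs from the carbonyl carbon C3 through C7 and C1 to N8, which is bonded back to C3. N8 has three carbon neighbours: C3, C1 and the pyridine carbon para to the pyridine nitrogen. The product side holds two molecules. One is `O=[C:3]=[N:8]c1ccncc1`, an isocyanate in which C3 is doubly bonded to both oxygen and N8, and N8 bears the pyridine ring. The other is `[CH2:7]=[CH2:1]`, ethene, made of C7 and C1 with their hydrogens. C7-C3 breaks and C1-N8 breaks. C7-C1 rises to a double bond, and N8-C3 rises to a double bond. The ring atoms separate into two pairs, C3 with N8 and C7 with C1. The energies are electronic, in the gas phase; a reaction energy is the difference between the separate, relaxed molecules of the two sides; one set of geometries, optimised at B3LYP-D3(BJ)/def2-SVP, serves both levels. This step's reaction energy reads 21.9 kcal/mol at B3LYP-D3(BJ)/def2-SVP and 15.3 kcal/mol at B3LYP-D3(BJ)/def2-TZVP; the shift is -6.6 kcal/mol. In this class, with 46 steps counted, shifts run from -7.4 kcal/mol to -6.4 kcal/mol in eight cases of ten, with a median of -6.6 kcal/mol; this step is among those counted and lies inside that span. With a further step of this class in hand, the estimate of the reaction energy at B3LYP-D3(BJ)/def2-TZVP is the value at B3LYP-D3(BJ)/def2-SVP less 6.6 kcal/mol, usually to within 0.8 kcal/mol, that span's farthest reach from its median; what the margin covers is the shift's spread among the counted steps, not the error of either level. Worked on this step, 21.9 kcal/mol less 6.6 kcal/mol makes 15.3 kcal/mol: the value at B3LYP-D3(BJ)/def2-TZVP, to the tenth.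

How often such an estimate holds was counted on some computed cases of the class; for further cases it may hold less often.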